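Look at the two molecules as drawn. What sits on the reacting atoms? In the ketene `O=[C:7]=[CH:8]Cl` a chlorine stands on C8, and C8 is double-bonded to the central carbon C7, which also carries the ketene oxygen. In the aldehyde `FC[CH:4]=[O:1]` a fluoromethyl group stands on C4, and C4 is double-bonded to O1. Which bonds must form? Two bonds form, C8-C4 and C7-O1. C4-O1 drops to a single bond, and so does C8-C7. Written out, the step is `O=[C:7]=[CH:8]Cl.FC[CH:4]=[O:1]>>O=[C:7]1[C@@H:8](Cl)[C@@H:4](CF)[O:1]1`.

The product is a four-membered lactone, and it comes in two forms. Both paths make the same bonds. They go by the names of their products: the cis lactone path leads to `O=C1O[C@H](CF)[C@@H]1Cl` and the trans lactone path leads to `O=C1O[C@@H](CF)[C@@H]1Cl`.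

What would you expect from the structures alone? The forecaster reasoned that the gap would come from how the chlorine and the fluoromethyl group sit relative to each other. The forecaster assumed that the forming carbon-carbon bond would be long at the transition state, so any penalty for the cis arrangement would be muted. The forecaster expected attractive contacts between the chlorine and the approaching substituent to help the cis approach, and a good alignment of the aldehyde dipole should help as well. The trans approach should put the fluoromethyl group near the ketene oxygen, where lone-pair repulsion would be a mild penalty. The forecaster expected that the cis lactone path would have the slightly lower barrier, with the trans lactone path close behind.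

Barriers are counted from the separated molecules; unless something else is named they are given in electronic energy, in the gas phase, at ωB97M-V/def2-TZVP//B3LYP-D3(BJ)/def2-SVP. The blind forecast that the cis lactone path would have the lower barrier does not hold: the barrier in electronic energy above the separated molecules at ωB97M-V/def2-TZVP//B3LYP-D3(BJ)/def2-SVP in the gas phase on the trans lactone path, 18.4 kcal/mol, and that on the cis lactone path, 18.2 kcal/mol, are about the same.

Now turn to the transition states themselves. The bond orders are of Wiberg's kind, in the IAO basis and the charges are IAO charges, at B3LYP-D3(BJ)/def2-SVP. How far have the two new bonds come on the cis lactone path? The saddle point there has C8-C4 at 2.25 Å and C7-O1 at 1.88 Å at the transition state of the cis lactone path. C7-O1 and C8-C4 are about equally far along at the transition state of the cis lactone path. And on the trans lactone path? Its saddle point has C8-C4 at 2.40 Å and C7-O1 at 1.73 Å at the transition state of the trans lactone path. Where do the two saddle points lie on the way to the products? The transition state is early in both paths.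

What do you see when you set the two barriers side by side? The barrier in electronic energy above the separated molecules at ωB97M-V/def2-TZVP//B3LYP-D3(BJ)/def2-SVP in the gas phase of the cis lactone path and that of the trans lactone path lie 0.2 kcal/mol apart, which counts as about the same. The cis lactone path and the trans lactone path lie too close to name a winner.

Look next at C8 and O1 at the two saddle points. The charge on C8 at the transition state of the cis lactone path, -0.31 e, is more positive than that at the transition state of the trans lactone path, -0.34 e. On the oxygen, the charge on O1 at the transition state of the cis lactone path, -0.42 e, is more negative than that at the transition state of the trans lactone path, -0.35 e. For the other two reacting atoms, the two paths are about the same in the charge on C7 and the charge on C4, all at the transition state.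

Go on now to the two products. The reaction energy in electronic energy between the separate, relaxed molecules of the two sides at ωB97M-V/def2-TZVP//B3LYP-D3(BJ)/def2-SVP in the gas phase on the trans lactone path, -39.9 kcal/mol, is lower than that on the cis lactone path, -38.5 kcal/mol. Finally, set a second pair of barriers beside the first: the barrier in electronic energy above the separated molecules at B3LYP-D3(BJ)/def2-SVP in the gas phase on the trans lactone path, 13.5 kcal/mol, and that on the cis lactone path, 13.9 kcal/mol, are about the same.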